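The bonds to make and break are read from the labelled drawing: `CC(=O)c1ccc([C:8]#[N+:1][CH-:7][C:9](C2CC2)=[O:5])cc1>>CC(=O)c1ccc(-[c:8]2[n:1][cH:7][c:9](C3CC3)[o:5]2)cc1`. The step drawn here, read from left to right, is a ring closure of a C-acyl nitrile ylide to an oxazole.

C8-O5 is the one new bond, and no bond between two atoms is lost outright: the others change in order. The reactant is an open chain that runs C8, N1, C7, C9, O5. C8 carries a benzene ring, and that ring bears an acetyl group para to C8. C8 is triple-bonded to N1, which carries the formal positive charge. N1 is joined to C7, a carbon with one hydrogen and the formal negative charge. C7 is joined by a single bond to C9, the carbonyl carbon, which carries a cyclopropyl group and is double-bonded to O5.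

C8-O5 closes the chain, joining its two ends. C9-O5 drops to a single bond. C7-C9 rises to a double bond. C8-N1, a triple bond in the reactant, is a double bond when the product ring is drawn with alternating single and double bonds.

What is new in the product is an oxazole ring of five atoms, which carries no formal charges. C8 now stands between N1 and O5 and bears the benzene ring, while C9 bears the cyclopropyl group beside O5.

Both barriers count from the reactant at its lowest located minimum, at B3LYP-D3(BJ)/def2-SVP, with geometries and harmonic frequencies of that level, as an ideal gas at 298.15 K and 1 atm; in this class one molecule passes through the saddle point. A free energy of activation holds more than the electronic barrier: the changes in zero-point energy and thermal enthalpy, and the entropy change times minus the temperature. In electronic energy the barrier is 1.1 kcal/mol, in free energy 2.4 kcal/mol: this step's correction comes to +1.3 kcal/mol. A lone molecule gives up neither its translation nor much of its rotation on the way up, so the entropy term stays small: +2.0 kcal/mol. The corrections of 54 counted steps of the class have a median of +0.9 kcal/mol; four fifths lie from 0.0 kcal/mol to +1.6 kcal/mol; the step told here lies inside that range. Adding 0.9 kcal/mol to the electronic barrier of each of these steps gave the one in free energy to within 0.9 kcal/mol in at least four cases in five: the margin to keep. Here: 1.1 kcal/mol plus 0.9 kcal/mol makes 2.0 kcal/mol, against 2.4 kcal/mol computed: 0.4 kcal/mol apart, inside the margin.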